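In this case the forecaster saw the drawn structures, the bonds that change, the level, the medium and the question put to it; it saw no number of the calculation, and so no energy, distance or bond order for any point on the path. The step as drawn is `COc1ccccc1[C:1]#[C:6][CH2:7][O:4][S@:8](C)=O>>COc1ccccc1[C:1](=[C:6]=[CH2:7])[S@@:8](C)(=O)=[O:4]`. Reading along the chain on the left, C1 carries the aryl ring with its ortho methoxy group and is joined by a triple bond to C6; C6 is joined to the methylene carbon C7, and C7 is bound through O4 to the sulfur S8, which also bears a methyl group and a doubly bonded oxygen. On the right, S8 is bound to C1 and carries O4, the methyl group and the second oxygen, while C1, C6 and C7 make up the allene with C7 as its methylene end. The bond C1-S8 forms and the bond C7-O4 breaks. At the transition state the reacting atoms C1, C6, C7, O4 and S8 form a ring of five atoms. The step drawn here, read from left to right, is a [2,3] rearrangement of a propargyl sulfinate to an allenyl sulfone.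

The forecaster judged a shift of this kind to be thermally easy. It reasoned that the aryl group on C1 would conjugate with the alkyne and with the developing allene. That conjugation should trim the barrier somewhat compared with a bare alkyl alkyne. The forecaster guessed a barrier from these considerations. The forecaster expected a strongly exothermic step. Such a step should pull the transition state toward the reactant side. The forecaster argued that a five-membered cyclic shift would force both partial bonds to be well developed at once. The forecaster concluded that the transition state would be central. The forecaster expected the breaking carbon-oxygen bond to be clearly stretched past its resting value. It reasoned that the forming carbon-sulfur bond would still be long at the saddle point. The forecaster argued that sulfur is large and that the contact would begin from far away.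

The calculation takes these questions one at a time, and the lengths come first. Along the path the bonds change in one stage. The carbon-oxygen bond that breaks starts from a C7-O4 distance of 1.43 Å at the reactant end of the path and stands at a C7-O4 distance of 1.92 Å at the transition state. The forecast of 2.00 Å for C7-O4 came out 0.08 Å too long, which counts as a hit. On the sulfur side, the new carbon-sulfur bond ends with a C1-S8 distance of 1.82 Å at the product end of the path, and the same contact shows a C1-S8 distance of 2.33 Å at the transition state. The forecast of 2.45 Å for C1-S8 came out 0.12 Å too long, which counts as a hit.

How far each bond has come is a question for the bond orders. The charges are IAO charges and the bond orders are of Wiberg's kind, in the IAO basis, at B3LYP-D3(BJ)/def2-SVP. The two bonds named in the drawing carry C1-S8 with a bond order of 0.30 at the transition state and C7-O4 with a bond order of 0.44. Around the ring the optimised structure has C6-C7 with a bond order of 1.43, O4-S8 with a bond order of 0.98 and C1-C6 with a bond order of 2.23. The sulfur atom carries 1.24 e on S8 at the reactant end of the path and 1.50 e on S8 at the transition state. Its ring neighbour shows -0.57 e on O4 at the reactant end of the path and -0.73 e on O4 at the transition state. C1-S8 stands at 41% of its change in bond order, and C7-O4 stands at 53% of its change in bond order. On average the two forming and breaking bonds stand at 47% of their change in bond order. The blind forecast that the transition state would be central holds: the saddle point is central.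

The energies of the step remain. What follows is electronic energy at ωB97M-V/def2-TZVP on geometries from B3LYP-D3(BJ)/def2-SVP in the gas phase wherever nothing else is named, with each barrier counted from the minimum at the reactant end of the path. The overall step comes with a reaction energy of -11.3 kcal/mol in electronic energy between the minima at the two ends of the path at ωB97M-V/def2-TZVP//B3LYP-D3(BJ)/def2-SVP in the gas phase. The barrier is next. Going from the gas phase to a conductor-like polarizable continuum model of acetonitrile at B3LYP-D3(BJ)/def2-SVP, in electronic energy, lowers the barrier, counted from the reactant at its lowest located minimum, by 2.1 kcal/mol. Going from the gas phase to the SMD (solvation model based on density) continuum model of acetonitrile at B3LYP-D3(BJ)/def2-SVP, in electronic energy, lowers the barrier, counted from the reactant at its lowest located minimum, by 1.7 kcal/mol. Going from the gas phase to a conductor-like polarizable continuum model of toluene at B3LYP-D3(BJ)/def2-SVP, in electronic energy, lowers the barrier, counted from the reactant at its lowest located minimum, by 1.1 kcal/mol. Going from the gas phase to the SMD (solvation model based on density) continuum model of toluene at B3LYP-D3(BJ)/def2-SVP, in electronic energy, moves the barrier, counted from the reactant at its lowest located minimum, by 0.5 kcal/mol, which counts as about the same. The height itself comes last. Keeping the structures of the saddle point and of the minima on both sides as B3LYP-D3(BJ)/def2-SVP gave them, the barrier in electronic energy above the minimum at the reactant end of the path in the gas phase is 33.9 kcal/mol at B3LYP-D3(BJ)/def2-SVP, 27.5 kcal/mol at B3LYP-D3(BJ)/def2-TZVP, 34.5 kcal/mol at PBE0-D3(BJ)/def2-SVP, 33.2 kcal/mol at ωB97X-D/def2-TZVP and 33.4 kcal/mol at ωB97M-V/def2-TZVP. The blind forecast of 27.0 kcal/mol for the barrier in electronic energy above the minimum at the reactant end of the path at ωB97M-V/def2-TZVP//B3LYP-D3(BJ)/def2-SVP in the gas phase came out 6.4 kcal/mol too low.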